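Two bonds have to be made and one broken in this step: `Oc1cccc(OCc2ccc(C(O)=O)cc2)c1[CH:8]=[O:3].C1CC[CH:7]=[C:6](C1)[N:10]1[C@@H](CCC1)C([OH:5])=O>>C(c1ccc(cc1)COc1cccc(O)c1[C@H:8]([C@@H:7]1/[C:6](CCCC1)=[N+:10]1\[C@@H](CCC1)C([O-:5])=O)[OH:3])(O)=O`. C8-C7 forms between C8, the aldehyde carbon of the substrate, and C7, the ring alkene carbon of the cyclohexanone proline enamine; O3-H5 forms on the aldehyde oxygen; and H5-O5 breaks in the carboxylic acid of the proline part.

In kind, the step is an addition of a proline enamine to an aldehyde.

The drawing asks for more than those three changes. C6-C7 drops to a single bond, N10-C6 rises to a double bond, and O3-C8 turns into a single bond. In the product N10 carries a positive charge, O5 a negative one, and O3 is a hydroxyl oxygen. The carboxylic acid and the ring hydroxyl group of the substrate look the same on both sides.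

How high is the barrier for this step, in which kind of energy, and measured from where?

To put a number on it: counting starts at the separate molecules, with gas-phase electronic energy, save where noted. Both geometries and energies are those of a neural network potential, OrbMol v2. On that footing this step has a barrier of 4.5 kcal/mol above the separated molecules, in electronic energy. The path began from one initial conformer.

What happens to that number once the vibrations are counted in? The treatment of low modes after Grimme places each vibration's entropy between that of a harmonic oscillator and that of a free rotor, the softer the vibration the closer to the rotor, while zero-point energy and enthalpy stay harmonic. With that treatment the step shows a barrier of 21.1 kcal/mol above the separate molecules, in free energy (low modes after Grimme, 298 K, 1 atm). Put as a shift, the barrier measured from the separated molecules goes up by 16.6 kcal/mol as free energy is used instead of electronic energy.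

Now the zero. Two are on offer: the two molecules apart, or the two molecules sitting together as a pair. Sitting together, the partners face a barrier of 14.2 kcal/mol above the complex of the two partners, in electronic energy. The electronic barrier is 9.7 kcal/mol higher from the complex of the two partners than from the isolated molecules. The same pair faces a barrier of 15.4 kcal/mol above the complex of both partners, in free energy.

The step has a -1.8 kcal/mol reaction energy between the two end minima (a count that starts at the reactant complex), in electronic energy. The potential was trained to match ωB97M-V with def2-TZVPD. To agree with DFT on steps of this kind, the energy of the saddle point was lowered by three tenths of a kcal/mol. The electronic energies contain no zero-point energy, while a hydrogen moves in this step. The drawing leaves out a hydrogen bond from a hydroxyl hydrogen of the substrate to O3, present at all three points.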